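Which bonds have to be made and broken in `C1CC1[N+:2](=[CH2:6])[O-:9].CO[C:5]#[CH:7]>>CO[C:5]1=[CH:7][O:9][N:2](C2CC2)[CH2:6]1`?

As drawn, from left to right, this step is a 1,3-dipolar cycloaddition of a nitrone to an alkyne.

Two bonds form, C6-C5 and O9-C7, and no bond breaks as drawn. C6-N2 drops to a single bond. C5-C7, a triple bond on the left of the arrow, stands as a double bond on the right.

What do the two molecules bring to these bonds? The nitrone has a formal positive charge on N2, which carries three groups: O9 with a formal negative charge, the methylene carbon C6 and a cyclopropyl group. Its partner is an alkyne with a methoxy group on C5 and one hydrogen on C7. C6 meets the methoxy-bearing carbon, and O9 meets the carbon with the hydrogen.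

What does the product look like? It is a five-membered ring of O9, N2, C6, C5 and C7, with no formal charge on N2 or O9. C6 is a methylene group between N2 and C5.

What shape do the reacting atoms take at the saddle point? They form a ring of five atoms.

As its zero a barrier has the separated molecules; one level serves throughout, B3LYP-D3(BJ)/def2-SVP, and the energies are electronic; a solvent model enters by single points alone, on the geometries optimised in the gas phase.

This step has a barrier of 9.3 kcal/mol in the gas phase and one of 12.6 kcal/mol in a conductor-like polarizable continuum model of acetonitrile; that makes a shift of +3.3 kcal/mol.

With 473 steps of this class counted, the median of the shifts is +3.8 kcal/mol, and +2.3 kcal/mol to +5.1 kcal/mol is the span of eight in ten; this step, itself counted, lies within that span.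

Turning to a further step of this class, the barrier in the gas phase plus 3.8 kcal/mol serves as the estimate of the one in the conductor-like model of acetonitrile, plus or minus 1.5 kcal/mol, the farthest that the span runs from its median; that margin is on the change of medium alone.

This step's barrier by the rule is 9.3 kcal/mol plus 3.8 kcal/mol, which is 13.1 kcal/mol, while the conductor-like model of acetonitrile gives 12.6 kcal/mol, so that 0.5 kcal/mol lies between the two, inside the margin; without the 3.8 kcal/mol of the rule the gap is 3.3 kcal/mol.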